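At the reactant end of the path, every bond stands as drawn on the left of the reaction: `COC(=O)[C:8](C)=[N+:9]=[N-:5].CCOC(=O)C[C:7]#[CH:3]>>CCOC(=O)C[C:7]1=[CH:3][N:5]=[N:9][C@:8]1(C)C(=O)OC`. In the diazo compound, C8 carries a methyl group and a methyl ester group and has a double bond to N9, which in turn has a double bond to the terminal nitrogen N5. N9 bears the positive formal charge and N5 the negative one. In the alkyne, C7 and C3 share the triple bond; C3 carries the hydrogen, and C7 carries a methylene group that leads to an ethyl ester group.

The step drawn here, read from left to right, is a 1,3-dipolar cycloaddition of a diazo compound to an alkyne.

Two bonds form: C8-C7 and N5-C3. C8-N9 drops to a single bond. C7-C3, triple on the left, is double on the right. The ring in the product has five atoms and runs C8, N9, N5, C3, C7. C8 keeps its methyl and methyl ester groups, C3 keeps its hydrogen, and C7 keeps its methylene group.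

Two conventions come next. For this text, unless the sentence names something else, read every energy as electronic energy at B3LYP-D3(BJ)/def2-SVP in the gas phase and every barrier as measured from the complex of the two partners. In the same way, by bond order is meant the Wiberg bond order in the IAO basis, by charge the IAO charge. Along the path the bonds change in one stage.

The atoms to watch are C8 with C7 and N5 with C3. How far apart do they stand on the climb, and how high is the energy there? At 26% of the stretch of the path in which the bonds change, the electronic energy at B3LYP-D3(BJ)/def2-SVP in the gas phase is 20.1 kcal/mol above the complex of the two partners, with C8-C7 at 2.38 Å (bond order 0.19), N5-C3 at 2.25 Å (0.23).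

Where does the transition state lie? 35% of the stretch of the path in which the bonds change lies before the transition state. The optimised structure at that saddle point is s-trans: the non-reacting carbonyl group on C8 has its oxygen on the side of its bond to C8 away from the double bond C8-N9. The reacting atoms form a ring of five atoms there.

How high is this saddle point? The calculation gives a barrier of 21.0 kcal/mol at B3LYP-D3(BJ)/def2-SVP in the gas phase, in electronic energy, above the complex of the two partners. Beside it stands a barrier of 23.3 kcal/mol at ωB97M-V/def2-TZVP//B3LYP-D3(BJ)/def2-SVP in the gas phase, in electronic energy, above the complex of the two partners.

Is the transition state early or late? Early or late is judged here by the bond orders: on average the two forming bonds have come 29% of their way at the transition state (early under 40%, late over 60%), which makes it early; the place on the way, in per cent of the stretch, is a second measure.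

What do C8-C7 and N5-C3 look like on the descent? At 73% of the stretch of the path in which the bonds change, the electronic energy at B3LYP-D3(BJ)/def2-SVP in the gas phase is 4.0 kcal/mol below the complex of the two partners, with C8-C7 at 1.85 Å (bond order 0.77), N5-C3 at 1.79 Å (0.81).

At 73% of that stretch the path is not yet at its end: the energy there lies 35.1 kcal/mol above the minimum at the product end of the path. The calculation puts the whole step at a reaction energy of -39.1 kcal/mol at B3LYP-D3(BJ)/def2-SVP in the gas phase, in electronic energy, between the minima at the two ends of the path.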